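`Fc1ccccc1[C:8]#[N+:1][S-:9].CCO[C:3]#[CH:4]>>CCO[c:3]1[s:9][n:1][c:8](-c2ccccc2F)[cH:4]1`

`Clc1ccc([C:8]#[N+:1][S-:9])cc1.CCO[C:3]#[CH:4]>>CCO[c:3]1[s:9][n:1][c:8](-c2ccc(Cl)cc2)[cH:4]1`

As drawn, from left to right, either reaction is a 1,3-dipolar cycloaddition of a nitrile sulfide to an alkyne.

Single change: the group on C8, a 2-fluorophenyl ring in the 2-fluorophenyl member and a 4-chlorophenyl ring in the 4-chlorophenyl member. Everything else in the two drawings is identical. C8 is one of the atoms that takes on a new bond, so the changed group sits directly on a reacting atom. The halogens themselves are further off: in the 2-fluorophenyl member the fluorine is on the ring carbon next to the one bound to C8, and in the 4-chlorophenyl member the chlorine is on the ring carbon straight across from it.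

Now the molecules. The nitrile sulfide is a short chain: aryl ring on C8, C8 triple-bonded to N1, N1 bonded to S9, with the formal plus charge on N1 and the formal minus charge on S9. The alkyne is the same partner in both reactions, with an ethoxy group on C3 and a hydrogen on C4.

Two bonds form in each reaction, C8-C4 and S9-C3, and no bond breaks. C8-N1 and C4-C3, triple in the reactants, are drawn as ring bonds in the product; N1 and S9 stay bonded.

Each product is an isothiazole, a five-membered ring of three carbons, one nitrogen and one sulfur. Going round it: S9, N1, C8, C4, C3. The aryl group stays on C8, the hydrogen on C4 and the ethoxy group on C3.

Two barriers that lie 1.0 kcal/mol or less apart count as too close to call; the kind of energy and the level stay the same throughout: electronic energy, at B3LYP-D3(BJ)/def2-SVP; both members' barriers are counted from the separated molecules; each structure is the one optimised in the gas phase, with the solvent model added by a single-point calculation.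

In the gas phase one finds a barrier of 8.2 kcal/mol for the 2-fluorophenyl member and of 3.2 kcal/mol for the 4-chlorophenyl member: the 4-chlorophenyl member has the lower barrier, by 5.0 kcal/mol.

In a conductor-like polarizable continuum model of acetonitrile, the 2-fluorophenyl member has a barrier of 10.3 kcal/mol and the 4-chlorophenyl member one of 6.3 kcal/mol: the two lie 4.0 kcal/mol apart, and the 4-chlorophenyl member has the lower barrier.

With the change of medium the 2-fluorophenyl member's barrier moves by +2.1 kcal/mol and the 4-chlorophenyl member's by +3.1 kcal/mol; with its sign, as the 4-chlorophenyl member's barrier less the 2-fluorophenyl member's, the gap reads -5.0 kcal/mol and then -4.0 kcal/mol: a move of 1.0 kcal/mol.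

Over 383 counted pairs, made of 291 reactions of this class, the sizes of the moves have these medians: 2.4 kcal/mol for a barrier, 0.2 kcal/mol for a gap; for eight of ten gaps the move is 0.6 kcal/mol or less; where the gap is called in the gas phase, in 134 pairs, the order holds in the conductor-like model of acetonitrile in 101, turns in none and is too close to call in 33; this pair is one of those counted.

Where a further pair of the class comes in, carry the gap over from the gas phase to the conductor-like model of acetonitrile unchanged and allow 0.6 kcal/mol, which covers eight cases of ten; the barriers themselves move at least twice as far: 2.4 kcal/mol in the median against 0.2 kcal/mol; these numbers are on the change of medium alone, not on how true the continuum model is.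

This pair's gap moves by 1.0 kcal/mol, beyond the allowance of 0.6 kcal/mol; the pair's order holds: the 4-chlorophenyl member has the lower barrier in the gas phase and in the conductor-like model of acetonitrile.

How often such an estimate holds was counted on some computed cases of the class; for further cases it may hold less often.

Outside that comparison, on the same geometries, the more reliable ωB97M-V/def2-TZVP gives gas-phase barriers of 11.2 kcal/mol for the 2-fluorophenyl member and 10.3 kcal/mol for the 4-chlorophenyl member. By those values the two barriers are too close to rank. In acetonitrile, by the same solvent shifts as above, they become 13.3 kcal/mol for the 2-fluorophenyl member and 13.4 kcal/mol for the 4-chlorophenyl member, so there the two barriers are too close to rank.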